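`Cc1ccc(Nc2nc([C:1](C)=[O:5])c(C)s2)cc1.[FeH2:8]<-1<-2(<-[NH:4](CC[P:3]2(C)C)CC[P]1(C)C)<-[C-]#[O+]`

The organic partner is a ketone: C1 carries O5 and a methyl group and is bound to the thiazole ring at the carbon beside the ring nitrogen. That ring also holds a methyl group and, on the carbon between nitrogen and sulfur, an amino group bearing a methylphenyl ring. With an iron hydride complex it enters this step: `Cc1ccc(Nc2nc([C:1](C)=[O:5])c(C)s2)cc1.[FeH2:8]<-1<-2(<-[NH:4](CC[P:3]2(C)C)CC[P]1(C)C)<-[C-]#[O+]>>Cc1ccc(Nc2nc([C@H:1](C)[O-:5])c(C)s2)cc1.[FeH+:8]<-1<-2(<-[NH:4](CC[P:3]2(C)C)CC[P]1(C)C)<-[C-]#[O+]`. Both energies and geometries were obtained with OrbMol v2, a neural network potential. The two drawn molecules make up a single complex at the start. At the start Fe8 holds carbon monoxide and an amine pincer with two dimethylphosphino arms, along with the hydrides H8a and H8b. The step is a hydride transfer from iron to a carbonyl carbon, which gives an ion pair. In the drawing C1-H8b forms, and Fe8-H8b breaks.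

The forecaster had the structures, the type of step, the method and a remark on the start, but no number. The forecaster took H8a and H8b, both hydrides on Fe8, to weaken each other's hold on the metal, and the phosphine arms and the amine to make H8b still more hydridic, with the carbon monoxide only partly offsetting this. It judged C1 activated by the electron-poor thiazole ring, tempered by donation from the amino group, and it saw the approach as open, given the small phosphine arms and the modest crowding at C1. The decisive factor, in its view, was a hydrogen bond from H4 to O5, which polarised the carbonyl at the saddle point and then held the developing alkoxide against the cationic iron. Separating charges in isolation cost energy, but these charges stayed very near each other and the vacant site on iron lay by the oxygen, so it placed the ion pair only mildly uphill. It expected a low barrier, given a hydrogen-bonded encounter minimum and an activated hydride. It reasoned that a mildly uphill step called for a slightly late saddle point, with the bond from Fe8 to H8b stretched and the hydride still far from C1.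

The complex was taken as a singlet throughout. OrbMol v2 imitates ωB97M-V/def2-TZVPD, and a small network taught at this level on like steps corrected its electronic energies. Electronic energies include no zero-point energy, while a hydrogen moves in this step. Values are gas-phase electronic energy, counted from the starting form. The computation gives a barrier that comes to 7.1 kcal/mol and an activation barrier of 4.5 kcal/mol for the way back. One arrangement and conformer of the partners was followed, and a lower one may exist. The second minimum sits 2.6 kcal/mol above the first. The forecast can now be set against these energies. On the barrier the forecaster gave 10.0 kcal/mol, which is 2.9 kcal/mol too high. The guess for the end minus the start, 4.0 kcal/mol, ended up 1.4 kcal/mol too high.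

The atoms around H8b carry the geometric test. Fe8-H8b reads 1.63 Å at the top of the barrier, and C1-H8b is 1.60 Å at the top of the barrier. The guess of 1.72 Å for Fe8-H8b at the saddle point came out 0.09 Å too long. For C1-H8b at the saddle point the guess, 1.60 Å, equals what was computed. The forecast named H4 and O5 as partners, and their distances follow. O5···H4 is 1.83 Å at the top of the barrier. At the top of the barrier N4-H4 stands at 1.03 Å, and O5-C1 is 1.26 Å at the top of the barrier. The remaining ligands on Fe8 stand as follows. Fe8-H8a comes to 1.55 Å at the top of the barrier. At the top of the barrier Fe8-P3 reads 2.19 Å, and Fe8-N4 is 2.07 Å at the top of the barrier. In the final form, C1 carries O5, the former H8b, a methyl group and the thiazole ring, and Fe8 holds a positive charge. It is not drawn, but at the end H8b is still held by Fe8 as well. H4 stays on N4, and at the end it holds O5 in an ion pair, and its own move was not followed. No bond lengths are given for the start and the end, as too few were checked. Only this one step of the cycle was calculated.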